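In `Cl[C:6]#[N+:8][O-:4].N#CC[N:5]=[CH2:3]>>N#CC[N:5]1[C:6](Cl)=[N:8][O:4][CH2:3]1`, the bonds to be made are C6-N5 and O4-C3. The step drawn here, read from left to right, is a 1,3-dipolar cycloaddition of a nitrile oxide to an imine. The nitrile oxide `[O-:4][N+:8]#[C:6]Cl` carries a chlorine atom on C6, which is joined by a triple bond to N8; N8 bears a formal positive charge, and O4, bonded to N8, a formal negative charge. The imine `[CH2:3]=[N:5]CC#N` has a methylene end at C3, double-bonded to N5, and N5 bears a cyanomethyl group. The new bond C6-N5 joins the chlorine-bearing carbon to the imine nitrogen, and the new bond O4-C3 joins the oxygen to the methylene carbon. No bond is broken outright: C6-N8 drops to a double bond and N5-C3 drops to a single bond. The product `N#CC[N:5]1[CH2:3][O:4][N:8]=[C:6]1Cl` is a five-membered ring of N5, C6, N8, O4 and C3 with no formal charges. The level is B3LYP-D3(BJ)/def2-SVP throughout, and the kind of energy is electronic; the geometries are those optimised in the gas phase, and a solvent model enters by single-point energies on them; barriers are heights above the separated molecules. This step's barrier is 4.8 kcal/mol in the gas phase and 5.5 kcal/mol in a conductor-like polarizable continuum model of toluene, a shift of +0.7 kcal/mol with the change of medium. In the class as counted, 73 steps, eight of ten shifts lie from +0.4 kcal/mol to +1.7 kcal/mol, around a median of +1.1 kcal/mol; this step belongs to those counted and lies within that span. Where a further step of this class comes in, its barrier in the gas phase plus 1.1 kcal/mol stands for the one in the conductor-like model of toluene; the margin on that is 0.7 kcal/mol, the span's greatest distance from the median; what the margin covers is the shift's spread among the counted steps, not a model's error; more than half of the median shift is margin here (0.7 kcal/mol of 1.1 kcal/mol): the direction carries to a further step, the size much less so. This step's barrier by the rule is 4.8 kcal/mol plus 1.1 kcal/mol, which is 5.9 kcal/mol, beside 5.5 kcal/mol computed in the conductor-like model of toluene; the gap, 0.4 kcal/mol, lies inside the margin; with nothing added the gap would be 0.7 kcal/mol.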